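The forecaster pictured a Diels-Alder addition run backwards. It reasoned that the azo bridge would leave as a nitrogen molecule in one concerted, pericyclic event. What do the drawn structures say about that event?

The step is `C[C@]1(C(F)(F)F)C[C@@H:8]2[CH:7]=[N:9][C@@:3]1(C)[N:4]=[N:1]2>>C[C@]1(C(F)(F)F)C[CH:8]=[CH:7][N:9]=[C:3]1C.[N:1]#[N:4]`. The reactant is a bicycle with C3 and C8 as its bridgeheads. Three bridges join them: the azo unit of N4 and N1, the imine unit of N9 and C7, and a saturated stretch of two carbons. C3 carries a methyl group and is bonded to N9, while C8 carries a hydrogen. The trifluoromethyl group stands on the saturated bridge. C3-N4 breaks and N1-C8 breaks. C3-N9 rises to a double bond, C8-C7 rises to a double bond, and C7-N9 drops to a single bond. N4-N1 ends as the triple bond of the nitrogen molecule.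

How high should the barrier be? The forecaster reasoned that the step would be strongly downhill, since the product would gain a very strong triple bond. It reasoned that the barrier would depend mostly on how far the two carbon-nitrogen bonds would have to stretch before pericyclic stabilization would take over. The forecaster reasoned that the methyl group on C3 and the lone pair on N9 should stabilize the partial radical or cationic character developing at C3, but it was mistaken about the lone pair, which lies in the plane of the imine unit and overlaps poorly with the p orbital forming at C3. The forecaster concluded that these features would lower the barrier. The forecaster inferred a figure for the barrier from these points.

How long should the two breaking bonds be at the transition state? The forecaster expected them to differ. It reasoned that the bond at the substituted, nitrogen-flanked C3 would be stretched further. The bond at C8 should stretch slightly less.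

What should the transition state look like? The forecaster reasoned that so large a release of energy would leave it closer to the reactant than to the separated products. It concluded that the transition state would be early.

What does the calculation give for the energies? Energies are given in electronic energy at PBE0-D3(BJ)/def2-TZVP//B3LYP-D3(BJ)/def2-SVP in the gas phase, unless something else is named, and a barrier is counted from the minimum at the reactant end of the path. The step as a whole comes with a -32.8 kcal/mol reaction energy in electronic energy between the minima at the two ends of the path at PBE0-D3(BJ)/def2-TZVP//B3LYP-D3(BJ)/def2-SVP in the gas phase. For the climb, the calculation finds a barrier in electronic energy above the minimum at the reactant end of the path at PBE0-D3(BJ)/def2-TZVP//B3LYP-D3(BJ)/def2-SVP in the gas phase that comes to 8.8 kcal/mol. The blind forecast of 31.0 kcal/mol for the barrier in electronic energy above the minimum at the reactant end of the path at PBE0-D3(BJ)/def2-TZVP//B3LYP-D3(BJ)/def2-SVP in the gas phase was 22.2 kcal/mol too high.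

What are the lengths of the two bonds? At C3 the optimised structures have C3-N4 at 1.52 Å at the reactant end of the path and C3-N4 at 1.81 Å at the transition state. The forecast of 2.25 Å for C3-N4 was 0.44 Å too long. At C8 the same path has N1-C8 at 1.51 Å at the reactant end of the path and N1-C8 at 1.82 Å at the transition state. The forecast of 2.10 Å for N1-C8 was 0.28 Å too long. Compared directly, C3-N4 at the transition state, 1.81 Å, and N1-C8, 1.82 Å, are about the same.

What of the bonding at the saddle point? By bond order is meant the Wiberg bond order in the IAO basis, by charge the IAO charge, at B3LYP-D3(BJ)/def2-SVP. The two breaking bonds show a C3-N4 bond order of 0.58 at the transition state and an N1-C8 bond order of 0.58. The imine side shows a C3-N9 bond order of 1.24, a C8-C7 bond order of 1.23 and a C7-N9 bond order of 1.59. The azo unit has an N4-N1 bond order of 2.33.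

How do the two breaking bonds move along the way? The path runs in one stage, and along the path N1-C8 and C3-N4 change together. At the transition state, N1-C8 and C3-N4 are about equally far along. The saddle point also has a synchronicity of 0.99 at the transition state.

Where on the path does the transition state stand? The two breaking bonds have made 37% of their change in bond order on average at the transition state. The blind forecast that the transition state would be early holds: this is an early transition state.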